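`CC(C)(C)[N:2]=[N+:9]=[N-:8].N#C[C:4](C#N)=[CH2:3]`

The substituents in this case can be read straight off the drawing. In the azide, a tert-butyl group sits on N2, one terminus of the nitrogen chain N2, N9, N8. N9 in the middle bears the formal positive charge, and N8, the other terminus, bears the formal negative charge. In the alkene, C3 is a methylene end with two hydrogens and no other substituent, while C4 carries two cyano groups. The reaction as drawn is `CC(C)(C)[N:2]=[N+:9]=[N-:8].N#C[C:4](C#N)=[CH2:3]>>CC(C)(C)[N:2]1[N:9]=[N:8][C:4](C#N)(C#N)[CH2:3]1`. As drawn, from left to right, this step is a 1,3-dipolar cycloaddition of an azide to an alkene.

Two bonds form, N2-C3 and N8-C4. The nitrogen with the tert-butyl group thus joins the methylene end, and the other terminus of the azide joins the carbon with the two cyano groups. The product holds a five-membered ring. Its members, in order around the ring, are N2, N9, N8, C4 and C3. In the drawn structures, N2-N9 drops to a single bond, and so does C3-C4. The tert-butyl group stays on N2, and both cyano groups stay on C4.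

The drawing leaves the energies open, and the path has to be followed from the reactant end. Unless the sentence names something else, read every energy as electronic energy at B3LYP-D3(BJ)/def2-SVP in the gas phase and every barrier as measured from the complex of the two partners. The bond orders are of Wiberg's kind, in the IAO basis. The two distances to watch are N2-C3 and N8-C4. 1% into the stretch of the path in which the bonds change, the electronic energy at B3LYP-D3(BJ)/def2-SVP in the gas phase stands at 4.2 kcal/mol above the complex of the two partners; N2-C3 is 2.45 Å long (bond order 0.10), N8-C4 is 2.91 Å long (0.03).

Where along that stretch does the transition state lie? 46% of the stretch of the path in which the bonds change lies before the transition state. How far have the bond changes come there? Judged by how far the bond changes have come at the transition state, 36% on average (under 40% early, over 60% late), the transition state is early; the per cent of the stretch says where it lies on the way, which is another measure. How high does the transition state stand? The calculation gives a barrier that comes to 14.5 kcal/mol above the complex of the two partners, in electronic energy at B3LYP-D3(BJ)/def2-SVP in the gas phase, and beside it a barrier that comes to 17.2 kcal/mol above the complex of the two partners, in electronic energy at ωB97M-V/def2-TZVP//B3LYP-D3(BJ)/def2-SVP in the gas phase. The path has a single stage.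

The atoms to look at next are N8 and C4, the azide terminus and the carbon that carries the two cyano groups. 96% into the stretch of the path in which the bonds change, the electronic energy at B3LYP-D3(BJ)/def2-SVP in the gas phase stands at 6.6 kcal/mol below the complex of the two partners; N2-C3 is 1.49 Å long (bond order 0.94), N8-C4 is 1.71 Å long (0.79). The point at 96% of that stretch is not the path's end: its energy stands 4.5 kcal/mol above the minimum at the product end of the path. The calculation finds a reaction energy that comes to -11.1 kcal/mol between the minima at the two ends of the path, in electronic energy at B3LYP-D3(BJ)/def2-SVP in the gas phase.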